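In `N[C:9](=O)[CH:2](N)[C:5](N)=[O:4]>>N[C:9](=O)[O:4]/[C:5](N)=[CH:2]/N` the bond to be made is C9-O4 and the bond to be broken is C9-C2. What is called its class here: steps of two public data sets, computed anew, whose bonds form, break and change in order between the same elements and in the same pattern as this one's.

What is the reactant? It is a neutral chain of three carbons, with C2 in the middle and C9 and C5 at the ends. C9 and C5 are each the carbon of a primary amide group: each carries an amino group and a doubly bonded oxygen, and the oxygen on C5 is O4. C2 carries an amino group and one hydrogen, and its two remaining bonds go to C9 and C5.

Which atoms react? There are four: C9, C2, C5 and O4. C9-C2 breaks and C9-O4 forms, so C9 passes from the central carbon to the oxygen of the other amide group. It takes its amino group and its own doubly bonded oxygen with it. The amino group on C5, the amino group on C2 and the hydrogen on C2 stay where they are drawn, and no hydrogen shifts. Neither drawn molecule holds a ring. At the saddle point the reacting atoms form a ring of four atoms.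

Which bonds change order? There are two, and both lie on C5. C5-C2 rises to a double bond. C5-O4 drops to a single bond.

What is new in the product? O4 now bridges C5 and C9, and C9, with its amino group and doubly bonded oxygen, makes a carbamate group on O4. The new double bond joins C5, which bears an amino group and O4, to C2, which bears an amino group and the hydrogen.

On geometries from B3LYP-D3(BJ)/def2-SVP throughout: electronic energies in the gas phase, with barriers from the minimum at the reactant end of the path. From M06-2X/def2-TZVP to ωB97M-V/def2-TZVP this step's barrier goes from 71.4 kcal/mol to 71.1 kcal/mol: by -0.3 kcal/mol. Over 241 steps of the class, computed alike, that change has a median of -0.4 kcal/mol; its middle eight tenths run from -1.3 kcal/mol to +0.7 kcal/mol: this step lies inside that span. The class's median move, -0.4 kcal/mol, is small: what counts on a next step of this class computed alike is the allowance: the barrier at M06-2X/def2-TZVP with the median added came within 1.1 kcal/mol of the barrier at ωB97M-V/def2-TZVP in eight of ten or more of these steps. For this step the sum is 71.0 kcal/mol and the barrier at ωB97M-V/def2-TZVP 71.1 kcal/mol: 0.1 kcal/mol apart, within the allowance; without the median added the miss is 0.3 kcal/mol; this step is itself among the 241 steps counted.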